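`Brc1ccc(/[CH:1]=[CH:2]\[O:6][CH2:4][C:8]#[CH:3])cc1`

The bond to be made is C1-C3 and the bond to be broken is O6-C4, as drawn in `Brc1ccc(/[CH:1]=[CH:2]\[O:6][CH2:4][C:8]#[CH:3])cc1>>Brc1ccc([C@@H:1]([CH:3]=[C:8]=[CH2:4])[CH:2]=[O:6])cc1`. As drawn, from left to right, this step is a propargyl Claisen-type [3,3]-sigmatropic rearrangement to an allene.

On the left stands an ether. O6 links C2, a vinyl carbon, to C4, a methylene carbon. C2 is double-bonded to C1, which carries a hydrogen and a para-bromophenyl ring, and that ring and O6 stand on the same side of the double bond as drawn. C4 is joined to C8, the inner carbon of a triple bond whose outer carbon, C3, carries one hydrogen. On the right stands an aldehyde with an allene group on the carbon next to the carbonyl. C2-O6 rises to a double bond, and C1-C2 drops to a single bond. C1 is now a stereocentre with four different partners: a hydrogen, the para-bromophenyl ring, the aldehyde carbon C2 and C3. C4-C8 rises to a double bond. C8-C3, triple on the left, is double on the right. C3, C8 and C4 make up the allene, with C4 as its methylene end.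

The comparison is of electronic energies in the gas phase; by reaction energy is meant the difference between the reactant and the product, each at its lowest located minimum; only the level of the energy changes: the geometries are those of B3LYP-D3(BJ)/def2-SVP. This step's reaction energy reads -16.3 kcal/mol at B3LYP/def2-SVP and -18.6 kcal/mol at B3LYP-D3(BJ)/def2-SVP: the reaction energy shifts by -2.3 kcal/mol. For this class (197 counted steps), the median shift is -1.7 kcal/mol, with eight of ten between -3.2 kcal/mol and -0.1 kcal/mol; among those counted, this step lies inside that span. For a further step in this class, its reaction energy at B3LYP/def2-SVP less 1.7 kcal/mol stands for the one at B3LYP-D3(BJ)/def2-SVP, usually to within 1.6 kcal/mol, that span's farthest reach from its median; the margin is on the shift between the two levels alone, not on how accurate either level is. This step by the rule: -16.3 kcal/mol less 1.7 kcal/mol comes to -18.0 kcal/mol; the calculation at B3LYP-D3(BJ)/def2-SVP has -18.6 kcal/mol, 0.6 kcal/mol away, inside the margin.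

How often such an estimate holds was counted on some computed cases of the class; for further cases it may hold less often.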